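Notes to self on one cycloaddition, forecast set against calculation. The forecaster had the drawn structures, the list of bonds that change, the method and the question; no computed number was in front of it. To fix the names: partner A is `[O-:3][N+:4]#[C:8]c1ccccc1F`, which bears O3, N4 and C8, and partner B is `C/[CH:7]=[CH:1]/C=O`, which bears C1 and C7. The whole reaction is `Fc1ccccc1[C:8]#[N+:4][O-:3].C/[CH:7]=[CH:1]/C=O>>C[C@H:7]1[O:3][N:4]=[C:8](c2ccccc2F)[C@@H:1]1C=O`.

Reading the drawing. In partner A the atoms O3, N4 and C8 sit in a row, with the fluorinated aryl ring on C8. In partner B the atom C7 carries the methyl group and C1 carries the aldehyde group. C8-C1 forms and O3-C7 forms, so a ring closes, and the reacting atoms make a ring of five atoms at the saddle point. The enal is s-trans there.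

Now the forecast. The forecaster reasoned that the carbon end of partner A would bond ahead of the oxygen end. It therefore expected C8-C1 to be the shorter of the two forming distances at the saddle point. The forecaster thought the methyl group on C7 would resist the approach of O3, which should stretch O3-C7 further. For the barrier, the forecaster reasoned that the aldehyde group should bring it down relative to a plain alkene, and that the methyl group should push it back up somewhat. The saddle point was expected to come early, with both new bonds still stretched against their product lengths.

On to the geometry of the optimised saddle point, starting with the carbon-carbon contact. The structure has C8-C1 at 2.23 Å at the transition state, and the forecast of 2.22 Å for C8-C1 came out 0.01 Å too short, which counts as a hit. The carbon-oxygen contact comes next, with O3-C7 at 2.16 Å. For this distance, the forecast of 2.42 Å for O3-C7 came out 0.26 Å too long. The guess that C8-C1 would be the shorter of the two forming distances did not hold. For reference, the ring once closed shows C8-C1 at 1.53 Å at the product end of the path and O3-C7 at 1.46 Å.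

How far along are the bonds electronically? A convention is needed here: bond orders are Wiberg bond orders in the IAO basis and charges are IAO charges, at B3LYP-D3(BJ)/def2-SVP. By that measure C8-C1 has covered 30% of the way to its product bond order at the transition state, and O3-C7 has covered 31% of the way to its product bond order. The calculation also assigns a synchronicity of 0.99 at the transition state. Regarding the position of the saddle point on the path: the blind forecast that the transition state would be early holds: the transition state is early.

Energies close these notes. Convention to remember: energies are given in electronic energy at M06-2X/def2-TZVP//B3LYP-D3(BJ)/def2-SVP in the gas phase, unless something else is named, and a barrier is counted from the complex of the two partners. Ring closure comes with a reaction energy of -33.2 kcal/mol in electronic energy between the minima at the two ends of the path at M06-2X/def2-TZVP//B3LYP-D3(BJ)/def2-SVP in the gas phase. A decomposition is available from the other starting point: the 20.8 kcal/mol of electronic energy to distort partner A, the 6.2 kcal/mol of electronic energy to distort partner B and the electronic interaction energy of -21.1 kcal/mol between them add up to the barrier of 5.9 kcal/mol in electronic energy above the separated molecules at B3LYP-D3(BJ)/def2-SVP in the gas phase. The climb that was asked about comes out as a 20.6 kcal/mol barrier in electronic energy above the complex of the two partners at M06-2X/def2-TZVP//B3LYP-D3(BJ)/def2-SVP in the gas phase. The blind forecast of 13.5 kcal/mol for the barrier in electronic energy above the complex of the two partners at M06-2X/def2-TZVP//B3LYP-D3(BJ)/def2-SVP in the gas phase came out 7.1 kcal/mol too low.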